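`c1(Cl)ccc([C@H](n2c3c(c(C#N)n2)ncc(N2C[CH:6](C2)[C@@H:3]2[CH2:7][N:1]([CH2:4][CH2:8][CH2:2]2)[CH2:5]CC#N)n3)C)c(c1)Cl`

Start with the rings and how they are joined. A dichlorophenyl ring is attached, through a carbon bearing a methyl group, to a nitrogen of a pyrazole; the pyrazole also carries a nitrile and is fused to a pyrazine. The pyrazine is bonded to the nitrogen of an azetidine, and the azetidine carbon C6 is bonded to C3 of a piperidine. Here is the molecule: `c1(Cl)ccc([C@H](n2c3c(c(C#N)n2)ncc(N2C[CH:6](C2)[C@@H:3]2[CH2:7][N:1]([CH2:4][CH2:8][CH2:2]2)[CH2:5]CC#N)n3)C)c(c1)Cl`. Which part moves? No bond forms or breaks: this is a piperidine ring leaving its chair. You can trace that ring as C3-C7-N1-C4-C8-C2, and the last of these atoms is bonded back to C3. Outside the ring, N1 is bonded to C5, the start of a cyanoethyl chain. Where do the groups stand at the start? In the chair, C6 on C3 is equatorial and C5 on N1 is equatorial. Structures and energies were obtained with a neural network potential, OrbMol v2.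

The forecaster, shown only the drawing and the motion, read the start as a relaxed, well-staggered form with no tension for the motion to release. Leaving the chair meant forcing torsions around the ring through eclipsing, and the forecaster took the all-carbon ring of cyclohexane as the baseline for both the barrier and the end form. The nitrogen was judged to soften the ring a little: its bonds to carbon were shorter, yet it had a hydrogen fewer to eclipse and could invert or flatten somewhat, which trimmed the torsional cost near N1 and took the barrier marginally under the baseline. C3 and N1 shared C7 between them, and the forecaster reasoned that a suitable twist-boat let both groups sit pseudo-equatorially, with no serious flagpole clash. The azetidine at C3 was allowed a small surcharge from gauche contacts with C2 and C7 in the half-chair-like region near the top, while the flexible chain stayed out of the way and the heteroaromatic and dichlorophenyl parts counted as spectators. Any gain from dispersion or dipole contacts in the gas phase was taken as minor, and the forecast settled on a barrier near the baseline and an end form in the lower part of the baseline's range.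

Now, what did the calculation find? From the chair the ring moves to a twist-boat. How far does the ring pucker along the way? The total pucker of the ring is 0.59 Å in the chair, 0.61 Å at the top of the barrier and 0.80 Å in the twist-boat. And what happens at N1? The angle sum at N1 goes from about 335° in the chair to 335° at the top of the barrier and to about 335° in the twist-boat. The scale is gas-phase electronic energy, from the starting form. The ring crosses a 10.5 kcal/mol barrier on its way out of the chair. The path began from one initial conformer. Did the forecast hold? The forecast of 10.5 kcal/mol for the barrier met the computed value. The potential imitates ωB97M-V with def2-TZVPD. Where does the ring come to rest? The second minimum sits 6.2 kcal/mol above the first. And the end form of the forecast? For the end minus the start the forecast stood at 5.5 kcal/mol, 0.7 kcal/mol too low. The twist-boat faces 4.3 kcal/mol for the reverse step. The step stops before the other chair, which was left out.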